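How high is the barrier of this step, and how far does that number differ from one level of theory to another?

Let's take it slowly and start from the drawing: `c1coc(/[CH:2]=[CH:6]/[CH:1]=[CH2:5])c1.O=C[C:7](Cl)=[CH2:9]>>O=C[C@@:7]1(Cl)[C@@H:2](c2ccco2)[CH:6]=[CH:1][CH2:5][CH2:9]1`. On the left, the four-carbon chain C2, C6, C1, C5 carries a furan ring on C2, and its other end, C5, is a plain methylene end. In the second molecule, C7 bears a chlorine atom and a formyl group, and its neighbour C9 is a methylene end. So both substituted carbons, C2 and C7, are reacting atoms.

Now compare the two sides. C5-C9 and C2-C7 are new bonds, and they close a six-membered ring in the product. C1-C6 rises to a double bond. C6-C2 and C5-C1 each appear as a different kind of link in the chain, and C9-C7 drops to a single bond. As drawn, from left to right, this step is a Diels-Alder reaction.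

The saddle point and the minima on both sides were optimised at B3LYP-D3(BJ)/def2-SVP. At the saddle point the reacting atoms form a ring of six atoms, and the arrangement is endo. Every other level here is a single point on those geometries.

Two things are open. How high does the saddle point stand, and what does the whole step release or cost? And what do the other levels give for the same structures?

Unless something else is named, barriers are counted from the separated molecules and given in electronic energy, in the gas phase, at B3LYP-D3(BJ)/def2-SVP. The step has a 3.7 kcal/mol barrier above the separated molecules, in electronic energy at B3LYP-D3(BJ)/def2-SVP in the gas phase. Its two ends are separated by a reaction energy that comes to -39.7 kcal/mol between the separate, relaxed molecules of the two sides, in electronic energy at B3LYP-D3(BJ)/def2-SVP in the gas phase.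

Take M06-2X/6-311+G(d,p) next. The same saddle point now comes with an 8.9 kcal/mol barrier above the separated molecules, in electronic energy at M06-2X/6-311+G(d,p)//B3LYP-D3(BJ)/def2-SVP in the gas phase. The two ends show a reaction energy that comes to -43.3 kcal/mol between the separate, relaxed molecules of the two sides, in electronic energy at M06-2X/6-311+G(d,p)//B3LYP-D3(BJ)/def2-SVP in the gas phase. In terms of the shift, going from B3LYP-D3(BJ)/def2-SVP to M06-2X/6-311+G(d,p)//B3LYP-D3(BJ)/def2-SVP, in electronic energy in the gas phase, raises the barrier, counted from the separated molecules, by 5.2 kcal/mol.

That leaves ωB97X-D/def2-TZVP. Here the step has a 12.5 kcal/mol barrier above the separated molecules, in electronic energy at ωB97X-D/def2-TZVP//B3LYP-D3(BJ)/def2-SVP in the gas phase. Its two ends show a reaction energy that comes to -40.0 kcal/mol between the separate, relaxed molecules of the two sides, in electronic energy at ωB97X-D/def2-TZVP//B3LYP-D3(BJ)/def2-SVP in the gas phase. Finally, going from B3LYP-D3(BJ)/def2-SVP to ωB97X-D/def2-TZVP//B3LYP-D3(BJ)/def2-SVP, in electronic energy in the gas phase, raises the barrier, counted from the separated molecules, by 8.8 kcal/mol.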